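`O=c1o[cH:7][cH:1][c:2](-c2ccccc2)[cH:5]1.[CH:6]#[CH:4]>>O=C1O[C@@H:7]2[CH:1]=[C:2](c3ccccc3)[C@H:5]1[CH:6]=[CH:4]2`

`O=c1o[cH:7][cH:1][c:2](C(F)(F)F)[cH:5]1.[CH:6]#[CH:4]>>O=C1O[C@@H:7]2[CH:1]=[C:2](C(F)(F)F)[C@H:5]1[CH:6]=[CH:4]2`

One class holds both reactions shown: taken from left to right as drawn, either one is a Diels-Alder reaction of a 2-pyrone with an alkyne.

Both reactions share the same alkyne, ethyne, with its carbons labelled C6 and C4, and the same pyrone ring, in which C7 is bonded to the ring oxygen, C5 is bonded to the carbonyl carbon, and C1 and C2 lie between them. The left-hand side of each reaction holds two separate molecules, the substituted pyrone and ethyne. The right-hand side holds one molecule, a bicyclic lactone. Two bonds form, C5-C6 and C7-C4, and each joins an alkyne carbon to a ring carbon. No bond breaks as drawn. C6-C4 drops to a double bond. C5-C2 drops to a single bond, C1-C7 drops to a single bond, and C2-C1 rises to a double bond. C7 and C5 are bridgehead carbons on the right-hand side, linked by the ring oxygen and the carbonyl carbon on one path and by the C1-C2 and C4-C6 bridges on the others. The one change from member to member is the group on C2: a phenyl group in the phenyl member, a trifluoromethyl group in the trifluoromethyl member. On the left-hand side, this group sits on the ring carbon between C1 and C5. C2 is therefore itself an atom whose bonds change, and it is a neighbour of C5, which gains a new bond. On the right-hand side, the group sits on C2 at one end of the double bond to C1, with C5 bonded to the same carbon by a single bond.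

Neither the kind of energy nor the level changes: each number is an electronic reaction energy at B3LYP-D3(BJ)/def2-SVP; in the solvent model no structure is relaxed again: reactants and products stand as optimised in the gas phase; a difference of 1.0 kcal/mol or less is too close to call; above that, the lower reaction energy is the more negative or less positive one; for both members the reaction energy is taken between the separate, relaxed molecules of the two sides, right-hand side less left-hand side. The phenyl member has a reaction energy of -39.1 kcal/mol in the gas phase, the trifluoromethyl member one of -40.4 kcal/mol: the trifluoromethyl member is lower in reaction energy by 1.3 kcal/mol. For the reaction energy in a conductor-like polarizable continuum model of toluene the calculation returns -37.7 kcal/mol for the phenyl member and -39.5 kcal/mol for the trifluoromethyl member: a difference of 1.8 kcal/mol, and the trifluoromethyl member lies lower. The trifluoromethyl member's reaction energy less the phenyl member's equals the energy of an exchange on paper, in which the trifluoromethyl member's reaction runs forwards and the phenyl member's backwards. The shifts from the gas phase to the conductor-like model of toluene are +1.4 kcal/mol (the phenyl member) and +0.9 kcal/mol (the trifluoromethyl member); that takes the difference from -1.3 kcal/mol to -1.8 kcal/mol: a change of 0.5 kcal/mol. The count for this class covers 533 pairs built from 315 reactions: signs aside, the median is 1.1 kcal/mol for a reaction energy's shift and 0.3 kcal/mol for a difference's change, and 0.5 kcal/mol bounds the change in eight pairs out of ten; ranking is possible in the gas phase for 414 pairs: in the conductor-like model of toluene the ranking comes out the same in 395, opposite in none, too close to call in 19; that count includes this pair. If a further pair from the class is to be judged, no correction is applied: the difference in the gas phase is taken over in the conductor-like model of toluene, and eight times out of ten that misses by 0.5 kcal/mol or less; the ranking is kept in 395 of 414 ranked pairs; for a single reaction energy the median shift is 1.1 kcal/mol, two times the difference's 0.3 kcal/mol or more; what is measured is the change of medium, not the error of the continuum model. The rule, applied to this pair, misses by 0.5 kcal/mol, within the 0.5 kcal/mol allowed; and the trifluoromethyl member keeps the lower reaction energy from the gas phase to the conductor-like model of toluene.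

How often such an estimate holds was counted on some computed cases of the class; for further cases it may hold less often.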